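Student: How does the hydrogen on nitrogen get across to the other molecule while the two carbons join, and how high is the climb?

Start with what the drawings show. One molecule is `N[CH:5]=[CH2:6]`: an amino group sits on C5, and C6 is the unsubstituted methylene end of the double bond. The other is `C[C:3](=[CH2:4])[NH2:8]`: C3 carries a methyl group and the nitrogen N8, C4 is its methylene end, and H8 is one of the hydrogens on N8. The product is `[H]/[N:8]=[C:3](\C)[CH2:4][CH:5](N)[CH3:6]`. Two bonds are made and one is given up. C5-C4 forms, C6-H8 forms, and N8-H8 breaks. C3-N8 rises to a double bond, C4-C3 drops to a single bond, and C5-C6 drops to a single bond. The six reacting atoms make up a ring in the transition state.

What would one expect from the structures alone? The forecaster reasoned that both molecules are rich in electrons and would make a poorly suited pair for a smooth cyclic shift. It expected the ring to distort toward a polar sequence. The forecaster argued that H8 should land on C6 because the amino group on C5 could then carry the positive charge. It thought that the nitrogen fragment left without H8 would be a strong carbon nucleophile at C4. The forecaster therefore expected the hydrogen transfer to run ahead of the carbon-carbon closure, and it expected a path in two stages. It guessed that separating charge without a surrounding medium would be costly and that the barrier should reflect this. The forecaster judged that the transition state would sit midway.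

Now follow the path. Two conventions come before any number: unless something else is named, an energy here is an electronic energy at B3LYP-D3(BJ)/def2-SVP in the gas phase, and a barrier is counted from the complex of the two partners; and bond orders are Wiberg bond orders in the IAO basis and charges are IAO charges.

Look at where H8 stands between N8 and C6, and at the gap between C5 and C4, on the reactant side of the summit: 26% into the stretch of the path in which the bonds change, the electronic energy at B3LYP-D3(BJ)/def2-SVP in the gas phase stands at 23.3 kcal/mol above the complex of the two partners; C6-H8 is 1.63 Å long (bond order 0.19), C5-C4 is 2.40 Å long (0.16), N8-H8 is 1.09 Å long (0.71).

Where is the summit itself? The calculation finds that the transition state lies at 36% of the stretch of the path in which the bonds change. For the hydrogen there, at the transition state, N8-H8 and C6-H8 are about equally far along. The calculation gives a barrier of 29.8 kcal/mol in electronic energy above the complex of the two partners at B3LYP-D3(BJ)/def2-SVP in the gas phase. With the second functional on the same geometries it gives a barrier of 35.8 kcal/mol in electronic energy above the complex of the two partners at ωB97M-V/def2-TZVP//B3LYP-D3(BJ)/def2-SVP in the gas phase. On the height, the blind forecast of 31.0 kcal/mol for the barrier in electronic energy above the complex of the two partners at B3LYP-D3(BJ)/def2-SVP in the gas phase came out 1.2 kcal/mol too high, which counts as a hit. On the position, the blind forecast that the transition state would be central holds: judged by how far the bond changes have come, the transition state is central.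

Beyond the summit, keep your eye on the carbon-carbon distance and on what remains between N8 and H8: 75% into the stretch of the path in which the bonds change, the electronic energy at B3LYP-D3(BJ)/def2-SVP in the gas phase stands at 10.8 kcal/mol above the complex of the two partners; C6-H8 is 1.11 Å long (bond order 0.87), C5-C4 is 1.98 Å long (0.74), N8-H8 is 1.83 Å long (0.08).

That leaves the two questions about how the bond changes are spread over the path. On the sequence, the blind forecast that C6-H8 would change before C5-C4 along the path has the numbers leaning its way: they put C6-H8 ahead, though not by enough on every measure for a firm call. On the shape of the path, the forecast that the path would run in two stages does not hold: the path runs in one stage.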